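The cyclopropyl member: `C1CC1[C:7]([O:2][CH2:4][CH:8]=[CH2:3])=[CH2:9]>>C1CC1[C:7](=[O:2])[CH2:9][CH2:3][CH:8]=[CH2:4]`. The isopropyl member: `CC(C)[C:7]([O:2][CH2:4][CH:8]=[CH2:3])=[CH2:9]>>CC(C)[C:7](=[O:2])[CH2:9][CH2:3][CH:8]=[CH2:4]`. Taken from left to right as drawn, the one reaction is a Claisen-type [3,3]-sigmatropic rearrangement of an allyl vinyl or allyl aryl ether, sulfide or amine and so is the other.

One change separates the two structures: the group on C7 is a cyclopropyl ring in the cyclopropyl member and an isopropyl group in the isopropyl member. The left-hand side of each member is an ether: O2 bridges C7, which bears the terminal methylene C9, and the allyl chain C4, C8, C3. The right-hand side of each member is a ketone: C7 bears O2 and the four-carbon chain C9, C3, C8, C4. The same bonds change in both members. C9-C3 forms and O2-C4 breaks. C7-O2 rises to a double bond, and so does C4-C8. C9-C7 drops to a single bond, and so does C8-C3. On both sides the group sits directly on C7, an atom whose bonds change, and C7 is bonded to O2 on one flank and C9 on the other.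

The structures of reactants and products were optimised once, in the gas phase, and both media use them; either member's reaction energy is a difference between the reactant and the product, each at its lowest located minimum: right-hand side less left-hand side; the level B3LYP-D3(BJ)/def2-SVP and electronic energy are common to the four reaction energies; lower means more negative or less positive, and a lower member is named only where the two differ by more than 1.0 kcal/mol.

The reaction energies in the gas phase are -22.3 kcal/mol (the cyclopropyl member) and -20.2 kcal/mol (the isopropyl member); the cyclopropyl member's reaction energy is the lower of the two, by 2.1 kcal/mol.

In a conductor-like polarizable continuum model of acetonitrile, -23.9 kcal/mol is computed as the reaction energy of the cyclopropyl member, -21.9 kcal/mol as that of the isopropyl member: a difference of 2.0 kcal/mol, and the cyclopropyl member lies lower.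

Subtracting the cyclopropyl member's reaction energy from the isopropyl member's gives the energy of a formal exchange: the isopropyl member's reaction forwards, the cyclopropyl member's backwards.

As the medium changes, the cyclopropyl member's reaction energy shifts by -1.6 kcal/mol, the isopropyl member's by -1.7 kcal/mol; with its sign, the difference is +2.1 kcal/mol before and +2.0 kcal/mol after the change, 0.1 kcal/mol apart.

For 1,477 pairs from 1,515 reactions of the class, one reaction energy shifts by 1.1 kcal/mol and a pair's difference by 0.5 kcal/mol (median sizes); in eight pairs out of ten the difference changes by 1.1 kcal/mol at most; a lower member is named in the gas phase in 1,083 pairs; in the conductor-like model of acetonitrile that member stays lower in 952, gives way in none, and the call is too close in 131; this pair was itself counted.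

Looking ahead to the next pair of this class, no correction is applied: the difference in the gas phase is taken over in the conductor-like model of acetonitrile, and eight times out of ten that misses by 1.1 kcal/mol or less; in 952 of the 1,083 ranked pairs the lower member stays the same; for a single reaction energy the median shift is 1.1 kcal/mol, two times the difference's 0.5 kcal/mol or more; whether the continuum model is right in itself, these counts do not say.

This pair: a change of 0.1 kcal/mol in the difference, within the 1.1 kcal/mol that covers eight pairs in ten; and the cyclopropyl member keeps the lower reaction energy from the gas phase to the conductor-like model of acetonitrile.

How often such an estimate holds was counted on some computed cases of the class; for further cases it may hold less often.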